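We start at the board with the reaction as drawn: `C[N:9]=[CH2:7].[H]/[N:8]=[CH:4]\[CH3:2]>>C[N:9]([NH:8][CH:4]=[CH2:2])[CH3:7]`. The forecaster thought of a concerted ene reaction at first sight of these structures. Partner A is `[H]/[N:8]=[CH:4]\[CH3:2]`, which bears C2, C4, H2 and N8, and partner B is `[CH2:7]=[N:9]C`, which bears C7 and N9.

Before anything else, we read what the drawing itself demands. H2 sits on C2, in the methyl group of partner A, and it ends on C7, the methylene carbon of partner B. So C2-H2 breaks, C7-H2 forms, and N9-N8 forms as a new bond between the two nitrogens. C4-C2 rises to a double bond, while N8-C4 and C7-N9 each drop to a single bond. The methyl group on N9 stays in place, and N8 keeps its hydrogen.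

The forecaster pictured C2, C4, N8, N9, C7 and H2 as a ring of six atoms. The forecaster reasoned that neither imine carried a group that would help the hydrogen reach C7. It thought the new nitrogen-nitrogen single bond would be weak from lone-pair repulsion, with scant driving force behind it. It judged the carbon-hydrogen bond of the methyl group to be strong. The forecaster concluded that the cyclic delocalization of the ring would be the one help on offer. From these points it inferred a figure for the barrier. The forecaster reasoned that H2 would stand near the midpoint between C2 and C7, and it put a guess on C7-H2 from there. It expected N9-N8 to stay long at the saddle point since the lone pairs of the two nitrogens should repel. The forecaster concluded that the transition state would be central, midway along the path.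

Now we open the computed structure and follow the hydrogen. We set C2-H2 at 1.10 Å at the reactant end of the path beside C2-H2 at 1.57 Å at the transition state. On the receiving carbon we set C7-H2 at 1.11 Å at the product end of the path beside C7-H2 at 1.26 Å at the transition state. H2 thus stands further toward C7 than the near-midpoint position that the forecaster guessed. The forecast of 1.35 Å for C7-H2 came out 0.09 Å too long, which counts as a hit. Across the ring, at the two nitrogens, we set N9-N8 at 1.40 Å at the product end of the path beside N9-N8 at 2.04 Å at the transition state. The forecast of 1.95 Å for N9-N8 came out 0.09 Å too short, which counts as a hit.

To count how far each bond has come we turn to bond orders, and bond orders are Wiberg bond orders in the IAO basis and charges are IAO charges, at B3LYP-D3(BJ)/def2-SVP. The three bonds that form or break stand at a bond order of 0.61 for C7-H2 at the transition state, a bond order of 0.43 for N9-N8 and a bond order of 0.30 for C2-H2. The other three bonds stand at a bond order of 1.44 for C4-C2, a bond order of 1.50 for N8-C4 and a bond order of 1.34 for C7-N9. Distance covered is the next question. C7-H2 has covered 64% of the way to its product bond order, and N9-N8 has covered 42% of the way to its product bond order. C2-H2 has covered 68% of the way to its product bond order. C2-H2 and C7-H2 are about equally far along at the transition state, and at the transition state, N9-N8 is less advanced than C7-H2. On average the three forming and breaking bonds stand at 58% of their change in bond order at the transition state. The blind forecast that the transition state would be central holds: the transition state is central.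

Now the charges along the route of the hydrogen. At the receiving carbon we place -0.10 e on C7 at the reactant end of the path beside -0.25 e on C7 at the transition state. At the carbon it leaves we place -0.42 e on C2 at the reactant end of the path beside -0.33 e on C2 at the transition state. The hydrogen itself shows 0.14 e on H2 at the reactant end of the path beside 0.14 e on H2 at the transition state.

Now the energies, where barriers are counted from the separated molecules; unless something else is named they are given in electronic energy, in the gas phase, at ωB97M-V/def2-TZVP//B3LYP-D3(BJ)/def2-SVP. The cost of bending each partner comes next, and the electronic distortion energy of partner A at B3LYP-D3(BJ)/def2-SVP in the gas phase, 55.5 kcal/mol, is larger than that of partner B, 17.9 kcal/mol. Against that cost stands an electronic interaction energy of -29.3 kcal/mol between the two distorted partners at the transition state at B3LYP-D3(BJ)/def2-SVP in the gas phase. In the frontier orbitals we have the HOMO of partner A at -7.1 eV at B3LYP-D3(BJ)/def2-SVP opposite the LUMO of partner B at -0.3 eV at B3LYP-D3(BJ)/def2-SVP. The other way across we have the HOMO of partner B at -6.9 eV at B3LYP-D3(BJ)/def2-SVP opposite the LUMO of partner A at 0.0 eV at B3LYP-D3(BJ)/def2-SVP. The gap from the HOMO of partner A to the LUMO of partner B at B3LYP-D3(BJ)/def2-SVP, 6.8 eV, and the gap from the HOMO of partner B to the LUMO of partner A at B3LYP-D3(BJ)/def2-SVP, 6.9 eV, are about the same.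

The climb itself is the remaining question. Keeping the structures of the saddle point and of the minima on both sides as B3LYP-D3(BJ)/def2-SVP gave them, the barrier in electronic energy above the separated molecules in the gas phase is 44.0 kcal/mol at B3LYP-D3(BJ)/def2-SVP, 52.7 kcal/mol at M06-2X/def2-TZVP and 53.7 kcal/mol at ωB97M-V/def2-TZVP. The blind forecast of 36.0 kcal/mol for the barrier in electronic energy above the separated molecules at ωB97M-V/def2-TZVP//B3LYP-D3(BJ)/def2-SVP in the gas phase came out 17.7 kcal/mol too low.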